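In the reactant `CC[C:5](CC)([CH2:9]C(=O)C(F)(F)F)[S@@:3](C)=[O:7]`, C5 is a quaternary carbon: it carries two ethyl groups, the sulfur S3 and the methylene carbon C9. S3 bears a methyl group and the oxygen O7. C9 carries H9 and a carbonyl group whose other substituent is a trifluoromethyl group. The chain from O7 to H9 runs through S3, C5 and C9. The reaction as drawn is `CC[C:5](CC)([CH2:9]C(=O)C(F)(F)F)[S@@:3](C)=[O:7]>>CC[C:5](CC)=[CH:9]C(=O)C(F)(F)F.C[S:3][OH:7]`. Reading the two sides against each other, H9-O7 forms, H9-C9 breaks, C5-S3 breaks, S3-O7 drops to a single bond, and C9-C5 rises to a double bond. As drawn, from left to right, this step is a sulfoxide syn elimination.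

How high does the saddle point of this step lie above the reactant? How far does that number differ from level to level, and does the reaction energy keep its sign across the levels? The saddle point and the minima on both sides were optimised at B3LYP-D3(BJ)/def2-SVP in the gas phase, and every other level named below is a single point on those structures. For what follows, the level is B3LYP-D3(BJ)/def2-SVP in the gas phase, the energies are given in electronic energy and a barrier is counted from the reactant at its lowest located minimum, unless something else is named.

The shifts come before the barriers. Staying with the same basis set, in electronic energy in the gas phase, the change from B3LYP-D3(BJ)/def2-SVP to B3LYP/def2-SVP//B3LYP-D3(BJ)/def2-SVP lowers the barrier, counted from the reactant at its lowest located minimum, by 2.4 kcal/mol. Turning to another functional, in electronic energy in the gas phase, the change from B3LYP-D3(BJ)/def2-SVP to M06-2X/6-311+G(d,p)//B3LYP-D3(BJ)/def2-SVP raises the barrier, counted from the reactant at its lowest located minimum, by 3.9 kcal/mol. With that same functional and a different basis set, in electronic energy in the gas phase, the change from B3LYP-D3(BJ)/def2-SVP to M06-2X/def2-TZVP//B3LYP-D3(BJ)/def2-SVP raises the barrier, counted from the reactant at its lowest located minimum, by 6.4 kcal/mol. For a third functional, on that same basis set, in electronic energy in the gas phase, the change from B3LYP-D3(BJ)/def2-SVP to PBE0-D3(BJ)/def2-TZVP//B3LYP-D3(BJ)/def2-SVP raises the barrier, counted from the reactant at its lowest located minimum, by 3.7 kcal/mol.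

The barriers themselves now stand in the same order of levels, with the geometry's own level at the head. Keeping the structures of the saddle point and of the minima on both sides as B3LYP-D3(BJ)/def2-SVP gave them, the barrier in electronic energy above the reactant at its lowest located minimum in the gas phase is 15.6 kcal/mol at B3LYP-D3(BJ)/def2-SVP, 13.2 kcal/mol at B3LYP/def2-SVP, 19.5 kcal/mol at M06-2X/6-311+G(d,p), 22.0 kcal/mol at M06-2X/def2-TZVP and 19.3 kcal/mol at PBE0-D3(BJ)/def2-TZVP.

Now the reaction energies, for the two sides as separate molecules: `CCC(CC)(CC(=O)C(F)(F)F)[S@@](C)=O` on the left, `CCC(=CC(=O)C(F)(F)F)CC` with `CSO` on the right. In the order of levels used above, the step has a 7.8 kcal/mol reaction energy between the separate, relaxed molecules of the two sides, in electronic energy at B3LYP-D3(BJ)/def2-SVP in the gas phase. Next comes a -4.4 kcal/mol reaction energy between the separate, relaxed molecules of the two sides, in electronic energy at B3LYP/def2-SVP//B3LYP-D3(BJ)/def2-SVP in the gas phase. The following pair of levels gives a 6.5 kcal/mol reaction energy between the separate, relaxed molecules of the two sides, in electronic energy at M06-2X/6-311+G(d,p)//B3LYP-D3(BJ)/def2-SVP in the gas phase and an 11.2 kcal/mol reaction energy between the separate, relaxed molecules of the two sides, in electronic energy at M06-2X/def2-TZVP//B3LYP-D3(BJ)/def2-SVP in the gas phase. The last of the five levels gives a 14.8 kcal/mol reaction energy between the separate, relaxed molecules of the two sides, in electronic energy at PBE0-D3(BJ)/def2-TZVP//B3LYP-D3(BJ)/def2-SVP in the gas phase.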